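What exactly changes between the two sides of this step, and at which atoms?

Begin with the groups on the reacting atoms in `C[C:1]1=[CH:3][C:8](=O)[C@@:7]1(C)c1cccnc1>>C/[C:1]([CH:3]=[C:8]=O)=[C:7](/C)c1cccnc1`: C7 carries a methyl group and a pyridine ring, C1 carries a methyl group, C3 carries one hydrogen, and C8 carries the carbonyl oxygen. As drawn, from left to right, this step is an electrocyclic ring opening of a cyclobutenone to a vinylketene.

The molecule on the left, `C[C:1]1=[CH:3][C:8](=O)[C@@:7]1(C)c1cccnc1`, contains a four-membered ring made only of carbon atoms. Inside that ring, C1 and C3 share the double bond, C8 is the ketone carbon, and C7 links C8 to C1. The pyridine ring is attached to C7 through a ring carbon one atom away from the ring nitrogen. The molecule on the right, `C/[C:1]([CH:3]=[C:8]=O)=[C:7](/C)c1cccnc1`, is an open chain. C8-C7 breaks, and C8 is left with C3 as its one carbon partner. C8-C3 rises to a double bond, and C8 now stands between two double bonds, one to C3 and one to oxygen: this is the ketene end of the chain. C3-C1 drops to a single bond. C1-C7 rises to a double bond, and C1 and C7 are the two carbons of an alkene joined through C3 to the ketene.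

The geometries come from B3LYP-D3(BJ)/def2-SVP and stay the same at both levels; all energies are electronic energies in the gas phase; a reaction energy is the difference between the minima at the two ends of the path. From B3LYP-D3(BJ)/def2-SVP to B3LYP-D3(BJ)/def2-TZVP this step's reaction energy goes from -0.5 kcal/mol to -2.9 kcal/mol, a shift of -2.4 kcal/mol. Over 127 counted steps of this class, the shift has its median at -1.7 kcal/mol; -2.2 kcal/mol to -1.0 kcal/mol holds eight of ten; this step is among those counted and lies under that span. On a further step of the class, the reaction energy at B3LYP-D3(BJ)/def2-TZVP is estimated as the one at B3LYP-D3(BJ)/def2-SVP less 1.7 kcal/mol, with a margin of 0.7 kcal/mol, that span's farthest reach from its median; what the margin covers is the shift's spread among the counted steps, not the error of either level. For this step the rule yields -0.5 kcal/mol less 1.7 kcal/mol, that is -2.2 kcal/mol; at B3LYP-D3(BJ)/def2-TZVP the calculation gives -2.9 kcal/mol, 0.7 kcal/mol away, inside the margin; a step beyond the span's end nearer the median can still lie inside the margin, which is the span's longer side.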